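`C[CH:5]=[CH2:8].C[C:10](=[O:7])[O:4][OH:9]>>C[C@@H:5]1[CH2:8][O:9]1.C[C:10]([OH:7])=[O:4]`

`C[CH:5]=[CH2:8].FC(F)(F)[C:10](=[O:7])[O:4][OH:9]>>C[C@@H:5]1[CH2:8][O:9]1.FC(F)(F)[C:10]([OH:7])=[O:4]`

The pair shown is made of two reactions of a single class: from left to right as drawn, an epoxidation of an alkene by a peracid (the Prilezhaev reaction) each time.

The single change between the two structures lies on C10: the methyl group of the methyl member is a trifluoromethyl group in the trifluoromethyl member, with three fluorine atoms in place of three hydrogen atoms. On the left-hand side of each reaction stand an alkene, with its double bond C8-C5, and a peracid. In the peracid, C10 has a double bond to O7 and a single bond to O4, O4 is bonded to O9, and O9 carries H9. On the right-hand side stand an epoxide, a three-membered ring of C5, C8 and O9, and a carboxylic acid, in which O7 carries the former H9. In both members, C8-O9, C5-O9 and H9-O7 are new bonds on the right-hand side, while O9-H9 and O9-O4 are lost. C8-C5 drops to a single bond, C10-O7 drops to a single bond, and O4-C10 rises to a double bond. The changed group is bonded directly to C10 on each side, in the peracid on the left and in the carboxylic acid on the right, and C10 is an atom whose bonds change. The epoxide carries no part of that group.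

Right-hand side less left-hand side, taken between the separate, relaxed molecules of the two sides: that is either member's reaction energy; reaction energies are ranked with their signs, the more negative being the lower, and not ranked at 1.0 kcal/mol or less apart; the same structures, those optimised at B3LYP-D3(BJ)/def2-SVP, are used at both levels; neither the kind of energy nor the medium changes: each number is an electronic reaction energy in the gas phase. The reaction energies at B3LYP/def2-SVP are -48.1 kcal/mol (the methyl member) and -51.6 kcal/mol (the trifluoromethyl member); the difference comes to 3.5 kcal/mol, and the lower value belongs to the trifluoromethyl member. At B3LYP-D3(BJ)/def2-SVP the methyl member shows a reaction energy of -47.9 kcal/mol, the trifluoromethyl member one of -51.4 kcal/mol, so that the trifluoromethyl member lies 3.5 kcal/mol lower. The difference, the trifluoromethyl member's reaction energy less the methyl member's, is itself a reaction energy: that of a formal exchange, the trifluoromethyl member's reaction run forwards and the methyl member's run backwards. From B3LYP/def2-SVP to B3LYP-D3(BJ)/def2-SVP, +0.2 kcal/mol is the shift of the methyl member's reaction energy and +0.2 kcal/mol that of the trifluoromethyl member's: the difference stays at -3.5 kcal/mol, the same to the tenth. From 412 reactions of this class 570 pairs were formed and counted: 0.1 kcal/mol is the median size of a difference's change, 0.1 kcal/mol that of a reaction energy's shift; in eight pairs out of ten the change is 0.2 kcal/mol or less; a lower member can be named at B3LYP/def2-SVP in 315 pairs: at B3LYP-D3(BJ)/def2-SVP the same member is lower in 309, the other in none, and the call is too close in 6; this pair is part of that count. Given a further pair from this class, the difference at B3LYP/def2-SVP serves as the estimate at B3LYP-D3(BJ)/def2-SVP, to within 0.2 kcal/mol eight times out of ten; in 309 of the 315 ranked pairs the lower member stays the same; here the difference is no steadier than a single reaction energy, whose median shift is 0.1 kcal/mol against 0.1 kcal/mol; agreement between the two settings is counted; the accuracy of either level is a separate matter. The rule holds exactly here: the difference is the same to the tenth at both settings; the ranking is the same both times: the trifluoromethyl member lies lower at B3LYP/def2-SVP and at B3LYP-D3(BJ)/def2-SVP.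

How often such an estimate holds was counted on some computed cases of the class; for further cases it may hold less often.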